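`C1COC(/[CH:5]=[CH:9]\[O:2][CH2:3][CH:8]=[CH2:6])O1`

C5-C6 forms and O2-C3 breaks: those are the two bonds to be made and broken here. In the same step, C9-O2 rises to a double bond, C3-C8 rises to a double bond, C5-C9 drops to a single bond and C8-C6 drops to a single bond. The six atoms C5, C9, O2, C3, C8 and C6 make up the reacting ring, and at the transition state that ring is a chair. The whole reaction, with its labels, is `C1COC(/[CH:5]=[CH:9]\[O:2][CH2:3][CH:8]=[CH2:6])O1>>C1COC([C@H:5]([CH2:6][CH:8]=[CH2:3])[CH:9]=[O:2])O1`.

The starting material is `C1COC(/[CH:5]=[CH:9]\[O:2][CH2:3][CH:8]=[CH2:6])O1`. O2 is an ether oxygen with a carbon on each side. On one side lies C3, a methylene group, which leads on to C8, a carbon with one hydrogen, and then to C6, a terminal methylene group joined to C8 by a double bond. On the other side lies C9, which carries one hydrogen and is joined by a double bond to C5. C5 also carries one hydrogen, and its remaining bond goes to a dioxolane ring. O2 and that ring stand on the same side of the double bond as drawn. The ring has five atoms, three carbons and two oxygens, and it is a cyclic acetal. The ring carbon between the two oxygens is the one attached to C5. This ring is the one substituent on the reacting atoms.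

The product is `C1COC([C@H:5]([CH2:6][CH:8]=[CH2:3])[CH:9]=[O:2])O1`, an isomer of the starting material. C9 and O2 are now an aldehyde group, and it sits on C5. C5 now carries four different groups: a hydrogen, the aldehyde group, the intact dioxolane ring and a three-carbon chain. That chain runs from C6, now a methylene group, through C8 to C3, now the terminal methylene group of a double bond. C5 is drawn as a stereocentre with one defined configuration.

As drawn, this reaction is a Claisen-type [3,3]-sigmatropic rearrangement of an allyl vinyl or allyl aryl ether, sulfide or amine; a card of that class is counted over 51 such reactions that we have computed ourselves, each with a path that joins its two ends; all of them are computed here along the path that passes through a chair-shaped saddle point, start from a 1-substituted allyl vinyl ether, and vary in the (Z) group on the end carbon of the vinyl part. Energies are electronic energies at ωB97M-V/def2-TZVP//B3LYP-D3(BJ)/def2-SVP in the gas phase; a barrier counts from the minimum at the reactant end of the path. From 29.6 kcal/mol to 32.0 kcal/mol run the middle eight tenths of the card's barriers; the median of all is 31.1 kcal/mol. Tried on its own members, each left out in turn, the median of the others misses the calculated barrier by 0.8 kcal/mol on the mean; 94% of these estimates lie within two kcal/mol. For this reaction the estimate, the median of the other members, is 31.2 kcal/mol. The calculation gives a barrier of 29.9 kcal/mol. That lies inside the span of the card's middle eight tenths. The estimate missed by 1.3 kcal/mol, too high; that is about as large as the card's mean error of 0.8 kcal/mol. At the saddle point, for C5-C6 eight of ten of the card's reactions have 2.38 Å to 2.48 Å, the card estimates 2.42 Å, and the calculation gives 2.38 Å; for O2-C3 eight of ten of the card's reactions have 1.93 Å to 2.01 Å, the card estimates 1.98 Å, and the calculation gives 1.92 Å. By how far its bonds have changed, this is a central transition state.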